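Bonds to make and break, read straight off the drawing: `C=C/[CH:5]=[N+:4](/C)[O-:7].CC(C)(Br)[CH:3]=[O:9]>>C=C[C@@H:5]1[N:4](C)[O:7][C@H:3](C(C)(C)Br)[O:9]1`. C5-O9 forms and O7-C3 forms. C5-N4 drops to a single bond, and O9-C3 drops to a single bond. Nothing is drawn as breaking outright; on that side, two double bonds simply become single ones.

As drawn, from left to right, this step is a 1,3-dipolar cycloaddition of a nitrone to a carbonyl group.

Note the atoms, for later. On the left, C5 carries the vinyl group and one hydrogen, N4 carries the methyl group and the formal plus charge, and O7 carries the formal minus charge. In the aldehyde, C3 carries one hydrogen and a carbon bearing bromine and two methyl groups. Watch which ends pair up: the carbonyl oxygen O9 goes to C5, and O7 goes to C3. C3 therefore ends up holding two oxygens. The product ring runs through C5, N4, O7, C3 and O9, five atoms, and the formal charges are gone. The vinyl group stays outside that ring. The saddle point on this path is the exo one, and its reacting atoms form a ring of five.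

Open questions: how high does that saddle point sit above the two starting molecules? What happens to "the barrier" when the structures stay fixed and only the energy method is swapped? Where does the path end?

Bookkeeping comes first: barriers are counted from the separated molecules; unless something else is named they are given in electronic energy, in the gas phase, at ωB97M-V/def2-TZVP//B3LYP-D3(BJ)/def2-SVP. On that convention, this step carries a barrier in electronic energy above the separated molecules at ωB97M-V/def2-TZVP//B3LYP-D3(BJ)/def2-SVP in the gas phase that comes to 7.7 kcal/mol.

Now keep the same saddle point and the same minima, and swap the method. Side by side, on the geometries optimised at B3LYP-D3(BJ)/def2-SVP, the saddle point's and those of the minima on both sides, the barrier in electronic energy above the separated molecules in the gas phase comes to 8.5 kcal/mol at B3LYP-D3(BJ)/def2-SVP, 10.3 kcal/mol at PBE0-D3(BJ)/def2-TZVP, 8.5 kcal/mol at ωB97X-D/def2-SVP, 12.9 kcal/mol at ωB97X-D/def2-TZVP and 7.7 kcal/mol at ωB97M-V/def2-TZVP.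

Next, the shifts against the level that produced the geometries, one at a time. Taking them in turn, in electronic energy in the gas phase, the change from B3LYP-D3(BJ)/def2-SVP to PBE0-D3(BJ)/def2-TZVP//B3LYP-D3(BJ)/def2-SVP raises the barrier, counted from the separated molecules, by 1.8 kcal/mol. Next, in electronic energy in the gas phase, the change from B3LYP-D3(BJ)/def2-SVP to ωB97X-D/def2-SVP//B3LYP-D3(BJ)/def2-SVP moves the barrier, counted from the separated molecules, by 0.0 kcal/mol, which counts as about the same. Third of the three, in electronic energy in the gas phase, the change from B3LYP-D3(BJ)/def2-SVP to ωB97X-D/def2-TZVP//B3LYP-D3(BJ)/def2-SVP raises the barrier, counted from the separated molecules, by 4.4 kcal/mol.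

That leaves the far end of the path, the closed ring. This step has a reaction energy of -2.8 kcal/mol in electronic energy between the minima at the two ends of the path at B3LYP-D3(BJ)/def2-SVP in the gas phase. It also has a reaction energy of -12.2 kcal/mol in electronic energy between the minima at the two ends of the path at ωB97M-V/def2-TZVP//B3LYP-D3(BJ)/def2-SVP in the gas phase.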